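I read the drawing first. The reactant is `C=[C:7](O[C:6](=O)[OH:5])[C:3](C)=O`. C7 is an alkene carbon with a terminal methylene on it. It also carries an oxygen, and that oxygen carries C6. C6 is a carbonyl carbon with the hydroxyl oxygen O5 attached. The remaining neighbour of C7 is C3, a carbonyl carbon that bears a methyl group.

Now the products, `C[C:3](=O)[OH:5]` and `C=[C:7]1O[C:6]1=O`. Two bonds form and two bonds break. C6-C7 forms. C3-O5 forms. C7-C3 breaks. C6-O5 breaks. The linking oxygen stays on both C6 and C7, so the second product is a three-membered ring with the methylene outside it. The hydroxyl group and the acetyl group leave as one molecule. At the saddle point the reacting atoms form a ring of four atoms.

What would one expect with no numbers at hand? The forecaster reasoned that a four-centre exchange needs strong polarisation. It reasoned that the small ring would make itself felt as C6 approaches C7. It thought that C3 was a poor partner for O5, and that cutting C7-C3 would be costly. From all this the forecaster expected a very demanding climb. On geometry, the forecaster mistakenly judged O5 a good leaving group from C6 (an unactivated hydroxyl is a poor one), because C6 would keep two other oxygens to support it. It therefore expected C6-O5 to be well stretched, and it expected C6-C7 to be the longer contact. It concluded that C6-O5 would be further along than C6-C7.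

The RGD1 data set reports no path followed from this saddle point at a DFT level; it assigned the saddle point to this reaction with a trained classifier. The saddle point and the energies are the set's: electronic energies at B3LYP-D3/TZVP in the gas phase, each side as the set optimised it, each molecule on its own. Ours, at B3LYP-D3(BJ)/def2-SVP on the set's geometries, are the bond orders (Wiberg, IAO basis) and the IAO charges.

I take the four distances as a set. The optimised saddle point has 1.62 Å for C6-C7 and 1.75 Å for C3-O5 and 2.13 Å for C7-C3 and 1.59 Å for C6-O5 at the transition state. For the new carbon-carbon contact, the forecast of 2.10 Å for C6-C7 came out 0.48 Å too long. The forecast of 1.90 Å for C6-O5 came out 0.31 Å too long.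

How far has each bond come? In terms of bond order, C6-C7 has made 60% of its change in bond order, and C6-O5 has made 41% of its change in bond order. Now that pair side by side: the blind forecast that C6-O5 would be further along than C6-C7 at the transition state has the numbers leaning against it: they put C6-C7 ahead, though not by enough on every measure for a firm call. For the other two, C7-C3 has made 71% of its change in bond order at the transition state, and C3-O5 has made 43% of its change in bond order. At the transition state, C7-C3 is further along than C3-O5. At the transition state, C3-O5 and C6-O5 are about equally far along. As for where the saddle point sits, the transition state is central.

Only now the energies. The calculation finds a barrier above the reactant that comes to 97.8 kcal/mol. On that height, the blind forecast of 55.0 kcal/mol for the barrier came out 42.8 kcal/mol too low. Setting the two sides against each other yields a reaction energy of 45.5 kcal/mol. The way back has a reverse barrier of 52.4 kcal/mol above the separate products.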